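The question is how far along its path the saddle point of the step `FC(F)(F)[C:9]([CH:2]=[C:1]=[O:8])=[O:7].C[C:5]#[CH:3]>>C[c:5]1[o:7][c:9](C(F)(F)F)[cH:2][c:1](=[O:8])[cH:3]1` lies, and where that position stands among the steps of its class.

Two bonds have to be made. O7-C5 forms between the carbonyl oxygen of one molecule and the alkyne carbon of the other that carries the methyl group, and C1-C3 forms between the ketene carbon and the alkyne carbon that carries a hydrogen. Nothing has to break outright: the other bonds on the list change their order. As drawn, O7-C9 drops to a single bond, C2-C1 drops to a single bond, C9-C2 rises to a double bond, and the triple bond C5-C3 ends as a double bond. O8-C1 is drawn double on both sides of the arrow.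

The step drawn here, read from left to right, is a [4+2] cycloaddition of an alpha-oxoketene with an alkyne to a 4H-pyran-4-one.

The alpha-oxoketene `[O:8]=[C:1]=[CH:2][C:9](=[O:7])C(F)(F)F` is an open chain. O7 is double-bonded to C9, C9 is single-bonded to C2, C2 is double-bonded to C1, and C1 is double-bonded to O8. C9 carries the trifluoromethyl group and C2 carries one hydrogen, while C1 has no substituent beyond C2 and O8. The alkyne `[CH:3]#[C:5]C` has a triple bond that joins C5, which carries the methyl group, to C3, which carries one hydrogen. Its two ends are therefore different, and the step as drawn pairs O7 with the methyl-bearing end and C1 with the hydrogen-bearing end.

The product `C[c:5]1[cH:3][c:1](=[O:8])[cH:2][c:9](C(F)(F)F)[o:7]1` has a six-membered ring that runs from O7 through C9, C2, C1, C3 and C5 and back to O7. O7 is the ring oxygen, and O8 stands outside the ring as the carbonyl oxygen on C1. The ring oxygen has C9 with its trifluoromethyl group on one side and C5 with its methyl group on the other. C2 and C3 flank C1, and each bears one hydrogen on both sides of the arrow, so no hydrogen moves.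

Of the four atoms that take part in the new bonds, C5 bears the methyl group and C3 a hydrogen. O7 is attached to C9, which bears the trifluoromethyl group, and C1 is attached to C2, which bears a hydrogen.

Energies are electronic, at B3LYP-D3(BJ)/def2-SVP in the gas phase, counted from the complex of the two partners; how far a bond has come means the share made of its change in Wiberg bond order between the path's two ends.

This step's barrier is 15.6 kcal/mol and its reaction energy -58.1 kcal/mol.

The saddle point in numbers: O7-C5 2.39 Å (bond order 0.10) and C1-C3 1.96 Å (bond order 0.41).

24%: so far, on the mean, the two forming bonds have come at the saddle point; over 244 steps of the class, computed alike, the median is 24%, and the middle eight tenths run from 15% to 27%: this step lies inside that span.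

These steps split at their median reaction energy, -58.4 kcal/mol: the more downhill half has its saddle points at a median of 23%, the other half at 25%: in this class the bonds have come less far at the saddle points of the more downhill steps; this step is of the less downhill half.

Three classes computed alike, in the order of their median reaction energies, each with that median and with the median of how far the bonds have come at its saddle points: this step's own class, 244 steps: -58.4 kcal/mol, 24%; 54 steps of the kind a transfer of two hydrogens from an amine borane to an imine: -19.8 kcal/mol, 38%; 218 steps of the kind a [1,5]-sigmatropic shift of a silyl group around a cyclopentadiene ring: +1.8 kcal/mol, 51%.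

Of every 100 steps of this step's class 0 have the bond in O7-C5's place further along at the saddle point, 67 the one in C1-C3's place, and in 33 the two are level or no call can be made; in this step C1-C3 is the further along.

Eight of ten or more of the steps of this step's class keep within 9 points of its median; allow for as much on a next step of the class; less far the more downhill that next step is.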